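The bonds to be made and broken stand in the labels of `CC[CH2:6][C:8]1([N+:7](C)(C)[O-:2])CCC1>>CC[CH:6]=[C:8]1CCC1.C[N:7](C)[OH:2]`: H6-O2 forms, while H6-C6 and C8-N7 break. As drawn, from left to right, this step is a Cope elimination. The reactant contains a four-membered carbon ring. One ring carbon, C8, bears two substituents outside the ring: the nitrogen N7 and a propyl chain attached through its methylene carbon C6. N7 carries two methyl groups and O2, with a formal positive charge on N7 and a formal negative charge on O2. C6 bears H6, a second hydrogen and an ethyl group beside its link to C8. Along the bonds, the chain from O2 to H6 runs through N7, C8 and C6. The product side holds two molecules. In the hydrocarbon, C6-C8 rises to a double bond. C6 there carries one hydrogen and the ethyl group, and C8 is a ring carbon with the double bond outside the ring. In the other product, N7 bears its two methyl groups and O2, and O2 is a hydroxyl oxygen carrying the former H6. Both molecules on this side are neutral. Electronic energies in the gas phase are used throughout; by reaction energy is meant the difference between the separate, relaxed molecules of the two sides; one set of geometries, optimised at B3LYP-D3(BJ)/def2-SVP, serves both levels. This step's reaction energy is 8.0 kcal/mol at B3LYP-D3(BJ)/def2-SVP and 4.4 kcal/mol at B3LYP-D3(BJ)/def2-TZVP, a shift of -3.6 kcal/mol. Over 81 counted steps of this class, the same change of level shifts the reaction energy by -3.1 kcal/mol in the median, by -4.4 kcal/mol to -2.0 kcal/mol in eight of ten; this step is not among those counted; it lies inside that span. With a further step of this class in hand, the estimate of the reaction energy at B3LYP-D3(BJ)/def2-TZVP is the value at B3LYP-D3(BJ)/def2-SVP less 3.1 kcal/mol, usually to within 1.3 kcal/mol, as far as that span reaches from the median; it is the shift's spread that the margin measures: how near either level comes to the true value is another matter. For this step the rule yields 8.0 kcal/mol less 3.1 kcal/mol, that is 4.9 kcal/mol, where B3LYP-D3(BJ)/def2-TZVP gives 4.4 kcal/mol; the two values lie 0.5 kcal/mol apart, inside the margin; taken over unchanged, the value at B3LYP-D3(BJ)/def2-SVP would lie 3.6 kcal/mol from the one at B3LYP-D3(BJ)/def2-TZVP.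

How often such an estimate holds was counted on some computed cases of the class; for further cases it may hold less often.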